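`[CH:1]#[N+:7][O-:8].FC(F)(F)[CH:9]=[O:2]>>FC(F)(F)[C@@H:9]1[O:8][N:7]=[CH:1][O:2]1`

`[CH:1]#[N+:7][O-:8].[CH2:9]=[O:2]>>[CH:1]1=[N:7][O:8][CH2:9][O:2]1`

Taken from left to right as drawn, each of the two reactions is a 1,3-dipolar cycloaddition of a nitrile oxide to a carbonyl group.

Both reactions start from one and the same nitrile oxide, the chain C1, N7, O8, with a triple bond C1-N7, a formal positive charge on N7 and a formal negative charge on O8. Beside it stands a carbonyl compound with the double bond O2-C9: trifluoroacetaldehyde in the trifluoromethyl member, formaldehyde in the hydrogen member. The right-hand side of each reaction is one molecule, a five-membered ring running through C1, N7, O8, C9 and O2. Two new bonds close this ring: C1-O2 and O8-C9. C1-N7, triple on the left-hand side, is a double bond on the right-hand side, O2-C9 drops to a single bond, and the formal charges on N7 and O8 are gone. The one changed group sits directly on C9, an atom whose bonds change: the trifluoromethyl member carries a trifluoromethyl group there, the hydrogen member a hydrogen, on the carbonyl carbon on the left-hand side and on the ring carbon between O2 and O8 on the right-hand side.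

The reaction energies compared are electronic ones, for the gas phase; the same structures, those optimised at B3LYP-D3(BJ)/def2-SVP, are used at both levels; a difference of 1.0 kcal/mol or less is too close to call; above that, the lower reaction energy is the more negative or less positive one; one definition serves both members: right-hand side less left-hand side, taken between the separate, relaxed molecules of the two sides. For the reaction energy at B3LYP-D3(BJ)/def2-SVP the calculation returns -36.8 kcal/mol for the trifluoromethyl member and -35.0 kcal/mol for the hydrogen member; the two differ by 1.8 kcal/mol, with the trifluoromethyl member the lower. At ωB97M-V/def2-TZVP the trifluoromethyl member shows a reaction energy of -43.4 kcal/mol, the hydrogen member one of -41.9 kcal/mol; the trifluoromethyl member's reaction energy is the lower of the two, by 1.5 kcal/mol. Run the hydrogen member's reaction forwards and the trifluoromethyl member's backwards, on paper: the energy of that exchange is the hydrogen member's reaction energy less the trifluoromethyl member's. The step from B3LYP-D3(BJ)/def2-SVP to ωB97M-V/def2-TZVP changes the reaction energy of the trifluoromethyl member by -6.6 kcal/mol and that of the hydrogen member by -6.9 kcal/mol; the difference between the two changes by 0.3 kcal/mol, from +1.8 kcal/mol to +1.5 kcal/mol. For this class the count runs over 42 pairs, which draw on 42 reactions: the median sizes are 7.8 kcal/mol for the shift of a reaction energy and 1.2 kcal/mol for the change of a difference; in eight pairs out of ten the change stays at 1.5 kcal/mol or less; a lower member is named at B3LYP-D3(BJ)/def2-SVP in 40 pairs; at ωB97M-V/def2-TZVP that member stays lower in 39, gives way in none, and the call is too close in 1; the pairs counted for the class include this pair. Looking ahead to the next pair of this class, the difference at B3LYP-D3(BJ)/def2-SVP serves as the estimate at ωB97M-V/def2-TZVP, to within 1.5 kcal/mol eight times out of ten; the ranking is kept in 39 of 40 ranked pairs; a difference changes by 1.2 kcal/mol in the median, a reaction energy on its own shifts by 7.8 kcal/mol: at least twice as much; the counts compare one setting with the other and give no verdict on either level. This pair's own difference changes by 0.3 kcal/mol between the two settings, within the rule's 1.5 kcal/mol; the ranking is the same both times: the trifluoromethyl member lies lower at B3LYP-D3(BJ)/def2-SVP and at ωB97M-V/def2-TZVP.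

How often such an estimate holds was counted on some computed cases of the class; for further cases it may hold less often.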